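Six atoms carry all the change in `CO/[CH:4]=[CH:3]/[O:1][CH2:2]/[CH:7]=[CH:8]/C`: O1, C2, C7, C8, C4 and C3, and at the saddle point they close into a ring of six atoms with a chair shape. As drawn, C4-C8 forms and O1-C2 breaks. Around them, C3-O1 rises to a double bond and C2-C7 rises to a double bond, while C4-C3 drops to a single bond and C7-C8 drops to a single bond. What comes out is the aldehyde `CO[C@H:4]([C@@H:8](C)[CH:7]=[CH2:2])[CH:3]=[O:1]`, with a terminal vinyl group and two adjacent stereocentres at C4 and C8. One saddle point links the two structures. How high does it lie, and how far does the answer depend on the kind of energy and on the level at which it is quoted?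

A convention is needed before any value: barriers are counted from the reactant at its lowest located minimum; unless something else is named they are given in electronic energy, in the gas phase, at ωB97M-V/def2-TZVP//B3LYP-D3(BJ)/def2-SVP. For this rearrangement the calculation gives a barrier of 28.9 kcal/mol in electronic energy above the reactant at its lowest located minimum at ωB97M-V/def2-TZVP//B3LYP-D3(BJ)/def2-SVP in the gas phase.

The kinds of energy can be taken in turn, starting from this bare electronic value. With the vibrational ground state included, the saddle point stands at a barrier of 27.4 kcal/mol in electronic energy with zero-point energy above the reactant at its lowest located minimum at ωB97M-V/def2-TZVP//B3LYP-D3(BJ)/def2-SVP in the gas phase. Thermal terms then lead to a barrier of 26.9 kcal/mol in enthalpy above the reactant at its lowest located minimum at ωB97M-V/def2-TZVP//B3LYP-D3(BJ)/def2-SVP in the gas phase. The free energy of activation is the difference in free energy between the saddle point and the reactant, the quantity that enters the rate expression of transition state theory. In the harmonic treatment the computed value is a barrier of 28.8 kcal/mol in free energy (harmonic, 1 atm) above the reactant at its lowest located minimum at ωB97M-V/def2-TZVP//B3LYP-D3(BJ)/def2-SVP in the gas phase. As for the corresponding shift, going from electronic energy to free energy (harmonic, 1 atm) at B3LYP-D3(BJ)/def2-SVP in the gas phase moves the barrier, counted from the reactant at its lowest located minimum, by 0.1 kcal/mol, which counts as about the same. What does the handling of the low modes change? With that correction the result is a barrier of 28.3 kcal/mol in free energy (low modes after Grimme, 1 atm) above the reactant at its lowest located minimum at ωB97M-V/def2-TZVP//B3LYP-D3(BJ)/def2-SVP in the gas phase. Changing the standard state as well leaves a barrier of 28.3 kcal/mol in free energy (low modes after Grimme, 1 M) above the reactant at its lowest located minimum at ωB97M-V/def2-TZVP//B3LYP-D3(BJ)/def2-SVP in the gas phase.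

The second variable is the level of theory, applied to unchanged geometries: with the saddle point and the minima on both sides kept as optimised at B3LYP-D3(BJ)/def2-SVP, the barrier in electronic energy above the reactant at its lowest located minimum in the gas phase comes to 22.3 kcal/mol at B3LYP-D3(BJ)/def2-SVP, 20.4 kcal/mol at B3LYP-D3(BJ)/6-31G(d), 20.8 kcal/mol at B3LYP-D3(BJ)/def2-TZVP, 24.5 kcal/mol at PBE0-D3(BJ)/def2-TZVP and 28.9 kcal/mol at ωB97M-V/def2-TZVP. Each result can also be set against the level of the geometry itself. Within one functional, in electronic energy in the gas phase, the change from B3LYP-D3(BJ)/def2-SVP to B3LYP-D3(BJ)/6-31G(d)//B3LYP-D3(BJ)/def2-SVP lowers the barrier, counted from the reactant at its lowest located minimum, by 1.9 kcal/mol. Likewise, in electronic energy in the gas phase, the change from B3LYP-D3(BJ)/def2-SVP to B3LYP-D3(BJ)/def2-TZVP//B3LYP-D3(BJ)/def2-SVP lowers the barrier, counted from the reactant at its lowest located minimum, by 1.5 kcal/mol. With another functional, in electronic energy in the gas phase, the change from B3LYP-D3(BJ)/def2-SVP to PBE0-D3(BJ)/def2-TZVP//B3LYP-D3(BJ)/def2-SVP raises the barrier, counted from the reactant at its lowest located minimum, by 2.2 kcal/mol.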